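`C[C:2](=O)[C@@:9]1(C)[CH:7]=[CH:6][C:4](Br)=[CH:5]1`

C2-C7 has to be made and C2-C9 has to be broken to get from the left side to the right side of `C[C:2](=O)[C@@:9]1(C)[CH:7]=[CH:6][C:4](Br)=[CH:5]1>>C[C:2](=O)[C@@H:7]1[C:9](C)=[CH:5][C:4](Br)=[CH:6]1`. As drawn, from left to right, this step is a [1,5]-sigmatropic shift of an acyl group around a cyclopentadiene ring.

Start with what the drawing tells. C2 is the carbonyl carbon of the acetyl group, and it moves as a unit with its oxygen and its methyl group. On the left it is attached to C9, a ring carbon that also bears a methyl group and has no hydrogen. The ring has five atoms: C9, C7, C6, C4 and C5. C7 is the ring neighbour of C9, and it carries a hydrogen on both sides of the arrow. On the right C7 holds the acetyl group and that hydrogen, while C9 keeps its methyl group. The bromine stays on C4. The double bonds have to shift as well. On the left they are C7-C6 and C4-C5; on the right they are C9-C5 and C6-C4. So C7-C6 drops to a single bond, and so does C4-C5, while C9-C5 and C6-C4 each rise to a double bond. The ring stays five-membered.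

A chemist holding the left-hand compound wants to know what it costs to walk the acetyl group one ring position over, and what comes back at the end. Those are matters for the calculation. For its numbers, unless something else is named, an energy here is an electronic energy at B3LYP-D3(BJ)/def2-SVP in the gas phase and a barrier is counted from the minimum at the reactant end of the path. For how far a bond has come, the bond orders are of Wiberg's kind, in the IAO basis and the charges are IAO charges. The path runs in one stage.

The atoms to watch are C2, C7 and C9. 50% of the way along the stretch of the path in which the bonds change, the electronic energy at B3LYP-D3(BJ)/def2-SVP in the gas phase lies 18.6 kcal/mol above the minimum at the reactant end of the path; C2-C7 measures 1.95 Å (bond order 0.38), C2-C9 measures 1.93 Å (0.42).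

Where does the transition state lie? The transition state lies at 51% of the stretch of the path in which the bonds change. How far have the two bonds that are being made and broken got by then? The two forming and breaking bonds have made 49% of their change in bond order at the transition state, on average: by that measure (under 40% early, over 60% late) it is central; where it lies on the way, in per cent of the stretch, is another measure. How high does the acetyl group have to climb to get across? The calculation gives a barrier of 18.7 kcal/mol at B3LYP-D3(BJ)/def2-SVP in the gas phase, in electronic energy, above the minimum at the reactant end of the path. Beside it stands a barrier of 21.4 kcal/mol at ωB97M-V/def2-TZVP//B3LYP-D3(BJ)/def2-SVP in the gas phase, in electronic energy, above the minimum at the reactant end of the path.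

Next come the same two bonds again, C2-C7 and C2-C9. 74% of the way along the stretch of the path in which the bonds change, the electronic energy at B3LYP-D3(BJ)/def2-SVP in the gas phase lies 9.4 kcal/mol above the minimum at the reactant end of the path; C2-C7 measures 1.68 Å (bond order 0.77), C2-C9 measures 2.15 Å (0.13). The path goes on beyond the point at 74% of that stretch: the energy there is still 12.4 kcal/mol above the minimum at the product end of the path. The step comes out at a -3.0 kcal/mol reaction energy at B3LYP-D3(BJ)/def2-SVP in the gas phase, in electronic energy, between the minima at the two ends of the path.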